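`[Rh+2:2]<-1<-2<-3<-4([O:4]C(C)=[O:1])(<-[cH]5[cH]1[cH]2[cH-]4[cH]35)<-[n:5]1c2c(cc(c(c2)OC)OC)c(C)[n+]([O-])c1-c1cccc[cH:6]1`

Next to the metal we find N5, a nitrogen of a fused ring system with two methoxy groups, and O4, the bonded oxygen of a carboxylate, and we put up the step: `[Rh+2:2]<-1<-2<-3<-4([O:4]C(C)=[O:1])(<-[cH]5[cH]1[cH]2[cH-]4[cH]35)<-[n:5]1c2c(cc(c(c2)OC)OC)c(C)[n+]([O-])c1-c1cccc[cH:6]1>>[Rh+2:2]<-1<-2<-3<-45(<-[O:4]=C([OH:1])C)(<-[n:5]6c7c(cc(c(c7)OC)OC)c(C)[n+](c6-c6cccc[c:6]65)[O-])<-[cH]5[cH-]4[cH]1[cH]3[cH]52`. OrbMol v2 (a neural network potential) produced energies and coordinates. An arrow in the drawing marks a ligand atom that lends electrons to the metal, and neighbouring carbons with arrows are held side-on as one unit. The ligands of Rh2 at the start include cyclopentadienyl and acetate. The aryl ring on the carbon beside N5 carries C6, with H6 on it, and O1 hangs free on the carboxylate. In kind, the step is a metalation of an aromatic carbon by rhodium, with the proton passed to a bound carboxylate. As drawn, Rh2-C6 and H6-O1 form, and C6-H6 breaks. At the end a new ring closes through the metal, N5 and C6.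

How far from the metal does C6 stand before anything happens? At the start C6 is within reach of Rh2, a contact that is not drawn. Rh2-C6 passes from 2.47 Å at the start to 2.18 Å at the saddle and to 2.01 Å at the end. How far along is the proton at the transition state, and how straight is its path? C6-H6 runs from 1.09 Å at the start to 1.29 Å in the transition state. At the saddle point H6-O1 is 1.37 Å, at the end 0.98 Å. The angle C6-H6-O1 measures 169° at the saddle. Does the carboxylate stay on the metal while it takes up H6? Rh2-O4 goes from 2.03 Å at the start to 2.07 Å in the transition state and to 2.14 Å at the end. Does N5 keep its place? At the transition state Rh2-N5 measures 2.10 Å; it is 2.11 Å at the start and 2.09 Å at the end. What angles do we read around the metal as C6 arrives? At the saddle point the angle O4-Rh2-C6 comes to 100°. The angle N5-Rh2-C6 moves from 77° in the transition structure to 79° at the end.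

Before the energies, we write down what the calculation contains. The system bears a single positive charge, and no counterion was included. The start is the form with one carboxylate arm free, and the cost of getting there from the chelate is not counted. OrbMol v2 was fitted to ωB97M-V/def2-TZVPD, and a small network trained at this level on like steps corrected the electronic energies. Electronic energies contain no zero-point energy, while a hydrogen moves in this step. The scale is gas-phase electronic energy, from the starting form. The path passes through a saddle point 5.2 kcal/mol above the start. The path was traced from one starting conformer. The step ends 14.6 kcal/mol below its start, leaving a barrier that comes to 19.8 kcal/mol for the way back.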